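Draw the 2-pyridyl member as `c1ccc([S@:7]([S:6][CH3:1])=[O:8])nc1` and the cyanomethyl member as `N#CC[S@:7]([S:6][CH3:1])=[O:8]`. As drawn, S7 bears three things: the oxygen O8, the sulfur S6 with its methyl carbon C1, and the varied group. That group is a 2-pyridyl ring in one member and a cyanomethyl group in the other. It sits directly on S7, an atom that loses a bond in the reaction.

The 2-pyridyl case is written `c1ccc([S@:7]([S:6][CH3:1])=[O:8])nc1>>[CH2:1]=[S:6].c1ccc([S:7][OH:8])nc1`. H1-C1 breaks, H1-O8 forms and S6-S7 breaks. C1-S6 rises to a double bond and S7-O8 drops to a single bond. The reacting atoms H1, C1, S6, S7 and O8 make a ring of five atoms at the transition state, with the varied group outside it.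

The forecaster reasoned that the electron pair of S6-S7 would drift onto S7. It reasoned that a group pulling electrons through its bonds would unsettle the reactant and ease the electron-richer S7 of the transition state. The cyanomethyl group was thought to be such a group. The forecaster expected the 2-pyridyl ring to settle the reactant through conjugation with S7 and through the nitrogen lone pair leaning toward S7. Part of that help would be lost on the way to the transition state. The forecaster expected the cyanomethyl member to have the lower barrier, and it guessed the size of the gap.

Barriers are counted from the reactant at its lowest located minimum; unless something else is named they are given in electronic energy, in the gas phase, at ωB97M-V/def2-TZVP//B3LYP-D3(BJ)/def2-SVP. The blind forecast that the cyanomethyl member would have the lower barrier does not hold: the barrier in electronic energy above the reactant at its lowest located minimum at ωB97M-V/def2-TZVP//B3LYP-D3(BJ)/def2-SVP in the gas phase for the 2-pyridyl member, 28.0 kcal/mol, is lower than that for the cyanomethyl member, 29.5 kcal/mol. As to the size of the gap, the blind forecast of 2.0 kcal/mol for the gap by which the cyanomethyl member would lie below the other, both barriers taken in electronic energy above the reactant at its lowest located minimum at ωB97M-V/def2-TZVP//B3LYP-D3(BJ)/def2-SVP in the gas phase, came out 3.5 kcal/mol too large. Set as one figure, the barrier in electronic energy above the reactant at its lowest located minimum at ωB97M-V/def2-TZVP//B3LYP-D3(BJ)/def2-SVP in the gas phase of the 2-pyridyl member lies 1.5 kcal/mol below that of the cyanomethyl member.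

Now the transition states. By bond order is meant the Wiberg bond order in the IAO basis, by charge the IAO charge, at B3LYP-D3(BJ)/def2-SVP. The group stands on S7. The bond to ask about is S6-S7, then H1-C1 and H1-O8. H1-O8, H1-C1 and S6-S7 are about equally far along at the transition state of the 2-pyridyl member, and at the transition state of the cyanomethyl member, H1-O8, H1-C1 and S6-S7 are about equally far along. Member against member, the two members are about the same in the share of its change in bond order that H1-O8 has made, the share of its change in bond order that H1-C1 has made, the share of its change in bond order that S6-S7 has made, the charge on H1, the charge on C1, the charge on S6 and the charge on S7, all at the transition state. The transition state is central in both members.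

O8, the atom that receives H1, comes out as O8 with a charge of -0.65 e at the transition state of the 2-pyridyl member and O8 with a charge of -0.63 e at the transition state of the cyanomethyl member.

Where the step ends, the reaction energy in electronic energy between the separate, relaxed molecules of the two sides at ωB97M-V/def2-TZVP//B3LYP-D3(BJ)/def2-SVP in the gas phase for the cyanomethyl member, 23.4 kcal/mol, and that for the 2-pyridyl member, 23.0 kcal/mol, are about the same. A second pair of barriers stands beside these: the barrier in electronic energy above the reactant at its lowest located minimum at B3LYP-D3(BJ)/def2-SVP in the gas phase for the cyanomethyl member, 18.9 kcal/mol, is higher than that for the 2-pyridyl member, 16.6 kcal/mol.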